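Bonds to make and break, read off the labels in `c1cncc(-c2cccc([C:1]3=[CH:7][C:6](=[O:9])[C:5](=[O:8])[O:3]3)c2)c1>>c1cncc(-c2cccc([C:1]([CH:7]=[C:6]=[O:9])=[O:3])c2)c1.[C-:5]#[O+:8]`: the two that break are O3-C5 and C5-C6, and every other change is a shift of bond order among atoms already bonded. As drawn, from left to right, this step is a loss of carbon monoxide from a furan-2,3-dione to an alpha-oxoketene.

The reactant is one five-membered ring of four carbons and one oxygen. Going round it from the oxygen: O3, C1, C7, C6, C5, and back to O3. C1 and C7 share the ring's carbon-carbon double bond, and C7 bears one hydrogen. C6 carries O9 as a ketone carbonyl. C5 carries O8 as a lactone carbonyl, so C5 and C6 are neighbouring carbonyl carbons, and O3 links C5 to C1. C1 also bears a benzene ring. That benzene ring has, meta to C1, a pyridine ring, attached at a carbon that is separated from the pyridine nitrogen by one ring carbon. Both outer rings stay off the list of changing bonds.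

Both breaking bonds end at C5, so that carbon departs with O8 alone. C5-O8, a double bond in the reactant, is the triple bond of carbon monoxide in `[C-]#[O+]`. The five-membered ring is gone. O3-C1 rises to a double bond, C7-C1 drops to a single bond, and C6-C7 rises to a double bond. In the open chain of `[O:9]=[C:6]=[CH:7][C:1](=[O:3])c1cccc(-c2cccnc2)c1`, C1 is a ketone carbon bearing the benzene ring, and C7 joins it to the ketene unit at C6.

The geometries come from B3LYP-D3(BJ)/def2-SVP; the barriers, electronic energies in the gas phase, count from the reactant at its lowest located minimum. 29.2 kcal/mol at M06-2X/def2-TZVP, 28.0 kcal/mol at ωB97M-V/def2-TZVP: this step's barrier moves by -1.2 kcal/mol between the two. Its class, 219 steps computed alike, has a median of -1.0 kcal/mol for that change, with eight of ten from -1.5 kcal/mol to -0.4 kcal/mol: this step lies inside that span. For a next step of this class computed alike: add the class's median to the barrier at M06-2X/def2-TZVP and allow for 0.6 kcal/mol: so near the sum came to the barrier at ωB97M-V/def2-TZVP in eight of ten or more of these steps. Held against this step: the sum, 28.2 kcal/mol, lies 0.2 kcal/mol from the barrier at ωB97M-V/def2-TZVP, 28.0 kcal/mol: inside the allowance.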